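In the ketene `O=[C:3]=[CH:4]Br` the terminal carbon C4 bears a bromine and one hydrogen and is doubly bonded to the central carbon C3, which in turn is doubly bonded to the ketene oxygen. In the aldehyde `C[CH:9]=[O:8]` the carbonyl carbon C9 bears a methyl group and one hydrogen, and its double bond goes to O8. Each new bond joins one atom of the ketene to one atom of the aldehyde: C3 to O8, and C4 to C9. The overall change is `O=[C:3]=[CH:4]Br.C[CH:9]=[O:8]>>C[C@@H:9]1[C@@H:4](Br)[C:3](=O)[O:8]1`. Two bonds form, C4-C9 and C3-O8. In the same step C4-C3 drops to a single bond and C9-O8 drops to a single bond.

The drawn product is a lactone with a four-membered ring. The ring atoms in order are C3, C4, C9 and O8, and C3 keeps its own oxygen as the carbonyl group of the lactone. The bromine stands on C4 and the methyl group on C9, and these two ring carbons are direct neighbours. The fork lies in the relative arrangement of these two groups: one path ends in the trans lactone `C[C@H]1OC(=O)[C@@H]1Br`, the other in the cis lactone `C[C@@H]1OC(=O)[C@@H]1Br`. Both paths start from the same two molecules and change the same four bonds, and they go by the names of their products.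

The forecaster reasoned that the bromine would affect C3 alike in both paths, and it concluded that the difference would have to come from where the bromine would sit relative to the methyl group as C4-C9 closes. The forecaster pictured the bromine and the methyl group on opposite sides of the forming ring on the way to the trans lactone. The forecaster pictured the bromine passing over the same face as the methyl group on the way to the cis lactone. It reasoned that this approach would twist the partners slightly out of their best alignment. The forecaster expected that the trans lactone path would have the lower barrier. The forecaster reasoned that a methyl group and a bromine would be only moderately demanding, and it judged that the gap between the two barriers would stay limited.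

What follows is electronic energy at ωB97M-V/def2-TZVP on geometries from B3LYP-D3(BJ)/def2-SVP in the gas phase wherever nothing else is named, with each barrier counted from the separated molecules. The blind forecast that the trans lactone path would have the lower barrier holds: the barrier in electronic energy above the separated molecules at ωB97M-V/def2-TZVP//B3LYP-D3(BJ)/def2-SVP in the gas phase on the cis lactone path, 19.6 kcal/mol, is higher than that on the trans lactone path, 18.3 kcal/mol. For the size of the separation, the blind forecast of 1.5 kcal/mol for the gap by which the trans lactone path would lie below the other, both barriers taken in electronic energy above the separated molecules at ωB97M-V/def2-TZVP//B3LYP-D3(BJ)/def2-SVP in the gas phase, came out 0.2 kcal/mol too large, which counts as a hit. Set side by side, the barrier in electronic energy above the separated molecules at ωB97M-V/def2-TZVP//B3LYP-D3(BJ)/def2-SVP in the gas phase of the trans lactone path lies 1.3 kcal/mol below that of the cis lactone path. The trans lactone path is favoured over the cis lactone path, of the paths computed. For the level that supplied the geometries, the barrier in electronic energy above the separated molecules at B3LYP-D3(BJ)/def2-SVP in the gas phase on the cis lactone path, 15.7 kcal/mol, is higher than that on the trans lactone path, 13.8 kcal/mol. Turning to the end points of the two paths, the reaction energy in electronic energy between the separate, relaxed molecules of the two sides at ωB97M-V/def2-TZVP//B3LYP-D3(BJ)/def2-SVP in the gas phase on the cis lactone path, -36.5 kcal/mol, and that on the trans lactone path, -36.6 kcal/mol, are about the same.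

The transition states come next. Charges are IAO charges and bond orders are Wiberg bond orders in the IAO basis, at B3LYP-D3(BJ)/def2-SVP. What the two saddle points have in common comes first: the transition state is early in both paths, and the two paths are about the same in the mean share of their change in bond order that the two forming bonds have made, the charge on C4 and the charge on C3, all at the transition state. The contrast begins with the synchronicity, the measure of how evenly the two forming bonds have come along. The synchronicity at the transition state of the cis lactone path, 0.84, is larger than that at the transition state of the trans lactone path, 0.73. The charges on the two reacting atoms of the aldehyde are the next contrast. C9 has a charge of 0.23 e on C9 at the transition state of the trans lactone path, beside a charge of 0.25 e on C9 at the transition state of the cis lactone path. At O8, the charge on O8 at the transition state of the trans lactone path, -0.33 e, is more positive than that at the transition state of the cis lactone path, -0.39 e. Does the charge on O8 go along with the barrier here? In this pair the lower barrier in electronic energy above the separated molecules at ωB97M-V/def2-TZVP//B3LYP-D3(BJ)/def2-SVP in the gas phase goes with the less negative charge on O8 at the transition state.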